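The forecaster thought at once of a shift of a carbon group from carbon to nitrogen. The starting material is `[H]/N=C(N)/[N:3]=[C:8](\N)[C:2](=C)N`. In it C8 is double-bonded to N3, carries an amino group, and is joined by a single bond to C2, the carbon that bears a methylene end and an amino group of its own. N3 links C8 to the other amidine unit. The product is `[H]/N=C(\N)[N:3]([C:2](=C)N)[C-:8]=[NH2+]`. Two bonds are involved. C2-N3 forms. C8-C2 breaks. C8 is left with only two neighbours, N3 and its amino nitrogen, and is drawn with a negative formal charge next to a positive nitrogen. The three reacting atoms make up a three-membered ring at the transition state.

The forecaster reasoned that the product, with its two-coordinate carbon, should sit high above the starting imine. It reasoned that the barrier would have to cover that climb and also the cost of passing C2 through a bridged position over C8 and N3. The forecaster judged that the amino group on C8 would help the product only somewhat, and that the groups on C2 would make it a reasonable migrating group. It reasoned that N3 and the conjugated chain would resist taking on another substituent. From the high-lying product the forecaster inferred that the transition state would come late and look like the product. The new bond to nitrogen was expected to be already fairly short, while the old carbon-carbon bond was expected to be well stretched, with C2 expected to lean toward the nitrogen.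

Now to the geometry of the saddle point. The calculation gives C2-N3 at 1.60 Å and C8-C2 at 1.61 Å at the transition state. For reference, the calculated path starts with a C8-C2 distance of 1.50 Å at the reactant end of the path and ends with a C2-N3 distance of 1.44 Å at the product end of the path.

How far has each bond come? A word on definitions: charges are IAO charges and bond orders are Wiberg bond orders in the IAO basis, at B3LYP-D3(BJ)/def2-SVP. The calculation gives a bond order of 0.66 for C2-N3 at the transition state and a bond order of 0.69 for C8-C2. In terms of progress, C2-N3 has made 65% of its change in bond order, and C8-C2 has made 31% of its change in bond order. On average, the two forming and breaking bonds have made 48% of their change in bond order on average. As for the sequence, along the path C2-N3 changes before C8-C2, and the path has a single stage.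

The charges tell where the electrons go on the way up. The calculation starts with C8 with a charge of 0.29 e at the reactant end of the path and N3 with a charge of -0.43 e. At the saddle point it finds C8 with a charge of 0.08 e at the transition state and N3 with a charge of -0.25 e.

What does the step cost? For what comes next, energies are given in electronic energy at ωB97M-V/def2-TZVP//B3LYP-D3(BJ)/def2-SVP in the gas phase, unless something else is named, and a barrier is counted from the minimum at the reactant end of the path. The calculation gives a barrier of 78.2 kcal/mol in electronic energy above the minimum at the reactant end of the path at ωB97M-V/def2-TZVP//B3LYP-D3(BJ)/def2-SVP in the gas phase. For the whole step it gives a reaction energy of 36.5 kcal/mol in electronic energy between the minima at the two ends of the path at ωB97M-V/def2-TZVP//B3LYP-D3(BJ)/def2-SVP in the gas phase. The choice of functional can be checked as well: on this one geometry the barrier in electronic energy above the minimum at the reactant end of the path in the gas phase comes to 78.4 kcal/mol at B3LYP-D3(BJ)/def2-SVP, 76.9 kcal/mol at M06-2X/def2-TZVP and 78.2 kcal/mol at ωB97M-V/def2-TZVP.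

That leaves the four items to set side by side. On the barrier: the blind forecast of 65.0 kcal/mol for the barrier in electronic energy above the minimum at the reactant end of the path at ωB97M-V/def2-TZVP//B3LYP-D3(BJ)/def2-SVP in the gas phase came out 13.2 kcal/mol too low. On the new bond to nitrogen: the blind forecast of 1.65 Å for C2-N3 at the transition state came out 0.05 Å too long, which counts as a hit. On the old carbon-carbon bond: the forecast of 1.95 Å for C8-C2 came out 0.34 Å too long. On the position of the saddle point along the path: the blind forecast that the transition state would be late does not hold: the saddle point is central.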